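How far apart do the two barriers of a step like this one lie when one set of geometries goes through two kinds of calculation, and what do I allow for on a next step of its kind?

Let us start with what the drawings show. The ketene `CO[C:2](C)=[C:7]=O` has two groups on C2, a methoxy group and a methyl group, and C2 is double-bonded to C7, which also carries a doubly bonded oxygen. The aldehyde `[O:4]=[CH:5]CC1OCCO1` has its carbonyl carbon, C5, double-bonded to O4, and C5 bears one hydrogen and a methylene group. That methylene group links C5 to the carbon between the two oxygens of a five-membered ring, and the bonds of that ring stand outside the change. The reaction as drawn is `CO[C:2](C)=[C:7]=O.C1COC(C[CH:5]=[O:4])O1>>CO[C@@:2]1(C)[C:7](=O)[O:4][C@H:5]1CC1OCCO1`.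

As drawn, from left to right, this step is a [2+2] cycloaddition of a ketene with a carbonyl compound to a beta-lactone.

Now follow the labels. C2 of the ketene joins C5 of the aldehyde, and the new bond C2-C5 forms. O4 of the aldehyde joins C7 of the ketene, and the new bond C7-O4 forms. Two bonds form in this one step. C2-C7 drops to a single bond, and C5-O4 drops to a single bond.

What is new in the product `CO[C@@:2]1(C)[C:7](=O)[O:4][C@H:5]1CC1OCCO1` is a four-membered ring made of C2, C5, O4 and C7. C2 now bears the methoxy and methyl groups beside its two ring bonds, C7 is the carbonyl carbon of the ring, and C5 bears its hydrogen and the methylene arm. C2 and C5 are drawn as stereocentres.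

Electronic energies in the gas phase, barriers from the separated molecules; both levels on geometries from B3LYP-D3(BJ)/def2-SVP.

20.2 kcal/mol at B3LYP/def2-SVP, 13.1 kcal/mol at B3LYP-D3(BJ)/def2-SVP: this step's barrier moves by -7.1 kcal/mol between the two.

Its class, 357 steps computed alike, has a median of -5.8 kcal/mol for that change, with eight of ten from -7.6 kcal/mol to -4.4 kcal/mol: this step lies inside that span.

In eight of ten or more of these steps the class's median, added to the barrier at B3LYP/def2-SVP, gave the barrier at B3LYP-D3(BJ)/def2-SVP to within 1.8 kcal/mol: on a next step of the class computed alike allow for that much.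

For this step too the sum came within the allowance: 14.4 kcal/mol, 1.3 kcal/mol from its barrier at B3LYP-D3(BJ)/def2-SVP.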